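`[Rh+2:2]<-1<-2<-3<-4(<-[n:3]5c6nc(C)ccc6c(O)cc5-c5c(OC)ccc[cH:6]5)(<-[cH-]5[cH]4[cH]1[cH]2[cH]35)[O:4]C(=[O:5])C(C)(C)C`

On both sides of this step the cyclopentadienyl ring sits on rhodium, N3 of the naphthyridine stays attached to the metal, and the methyl, hydroxy and methoxy groups go along untouched. Here is the step, to read with me: `[Rh+2:2]<-1<-2<-3<-4(<-[n:3]5c6nc(C)ccc6c(O)cc5-c5c(OC)ccc[cH:6]5)(<-[cH-]5[cH]4[cH]1[cH]2[cH]35)[O:4]C(=[O:5])C(C)(C)C>>[Rh+2:2]<-1<-2<-3<-4<-5(<-[O:4]=C([OH:5])C(C)(C)C)(<-[cH]6[cH-]1[cH]2[cH]3[cH]46)[c:6]1cccc(c1-c1cc(c2ccc(nc2[n:3]15)C)O)OC`.

An arrow in the drawing marks a ligand atom that lends electrons to the metal, and neighbouring carbons with arrows are held side-on as one unit. The origin of both geometries and energies is a neural network potential, OrbMol v2. In the starting complex Rh2 bears cyclopentadienyl and pivalate. O4 is the pivalate oxygen on the metal, and O5 is its free partner. The naphthyridine is a fused pair of rings with another ring nitrogen, the methyl on the ring away from the metal and the hydroxy on the ring holding N3. The aryl ring hangs on the carbon next to N3, with the methoxy group on its ortho carbon and C6 on the opposite ortho carbon, and H6 sits on C6. By the drawing, Rh2-C6 and H6-O5 form, and C6-H6 breaks. In kind, the step is a metalation of an aromatic carbon by rhodium, with the proton passed to a bound carboxylate. The whole is a singly charged cation, taken without a counterion. On the end side the pivalate has become pivalic acid, still attached through O4, and a ring now runs through Rh2, N3 and C6.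

The drawing leaves a few things open. Is C6 already within reach of the metal before anything happens? The drawing leaves it out, but at the start C6 is in contact with Rh2. Rh2-C6 is 2.55 Å at the start, 2.21 Å at the saddle point and 2.01 Å at the end. How far along is the proton at the transition state? C6-H6 passes from 1.09 Å at the start to 1.29 Å in the transition structure, and H6-O5 goes from 1.39 Å at the transition state to 0.98 Å at the end. Does the hydrogen travel in a line from carbon to oxygen? The angle C6-H6-O5 is 161° at the transition state. What becomes of the pivalate's hold on the metal? At the start Rh2-O4 is 2.02 Å, at the transition state 2.07 Å, at the end 2.14 Å. Does the ring through N3 and C6 have its shape by the saddle point? The angle N3-Rh2-C6 is 77° at the saddle point and 78° at the end. How wide is the opening between the incoming carbon and the oxygen on the metal? The angle O4-Rh2-C6 is 101° in the transition state.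

Now for the energies. OrbMol v2 approximates ωB97M-V/def2-TZVPD, and a small network trained at this level on like steps corrected the electronic energies. The start is the form with one carboxylate arm free, and the cost of getting there from the chelate is not counted. Counting starts at the first minimum, in gas-phase electronic energy. The path passes a saddle point 5.5 kcal/mol above the start. The path was traced from a single starting conformer. Counted from the start, the final form is 15.0 kcal/mol lower. The end faces a return barrier of 20.5 kcal/mol. Electronic energies contain no zero-point energy, and a hydrogen moves in this step.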